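`C[C:6]#[CH:2].C1CC([S:8][OH:5])C1`

The groups at the reacting atoms can be read off the drawing: propyne carries a methyl group on C6 and a hydrogen on C2, and the sulfenic acid carries a cyclobutyl group on S8, which is also bonded to O5, with H5 on that oxygen: `C[C:6]#[CH:2].C1CC([S:8][OH:5])C1>>C/[CH:6]=[CH:2]/[S@@:8](C1CCC1)=[O:5]`.

The step drawn here, read from left to right, is a syn addition of a sulfenic acid to an alkyne over five centres, giving the vinyl sulfoxide.

The O5-H5 bond breaks, and H5 passes to C6, where the C6-H5 bond forms. At C2 the C2-S8 bond forms. C6-C2, drawn triple in the alkyne, is drawn double in the product, where C6 bears the methyl group and the former H5, and C2 bears its hydrogen and S8. The sulfur-oxygen bond, drawn single in the acid, is drawn double in the sulfoxide, and its sulfur is drawn as a defined stereocentre. Across the carbon-carbon double bond, the methyl group and S8 stand on opposite sides.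

A barrier is counted from the separated molecules; the structures are the gas-phase ones throughout, and a solvent model is laid on them in single-point calculations; the level is B3LYP-D3(BJ)/def2-SVP throughout, and the kind of energy is electronic.

This step's barrier stands at 11.2 kcal/mol in the gas phase and at 13.2 kcal/mol in a conductor-like polarizable continuum model of toluene; the shift with the change of medium is +2.0 kcal/mol.

Taking the 338 counted steps of the class together, eight of ten shifts lie from +1.4 kcal/mol to +2.1 kcal/mol, around a median of +1.8 kcal/mol; this step belongs to those counted and lies within that span.

When a further step of the class is taken up, the class's rule gives that step's barrier in the conductor-like model of toluene as the one in the gas phase plus 1.8 kcal/mol; the margin that goes with the estimate is 0.4 kcal/mol, the farthest that the span runs from its median; no error of a continuum model is in that margin, only the spread of the shift.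

Carried out on this step, the rule gives 11.2 kcal/mol plus 1.8 kcal/mol, that is 13.0 kcal/mol; in the conductor-like model of toluene the calculation finds 13.2 kcal/mol; the two lie 0.2 kcal/mol apart, inside the margin; with nothing added the gap would be 2.0 kcal/mol.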